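`CO/[CH:8]=[CH:4]/[CH:1]=[CH2:3].O=C[CH:6]=[CH2:2]>>CO[C@H:8]1[CH:4]=[CH:1][CH2:3][C@H:6](C=O)[CH2:2]1`

`CC(=O)O/[CH:8]=[CH:4]/[CH:1]=[CH2:3].O=C[CH:6]=[CH2:2]>>CC(=O)O[C@H:8]1[CH:4]=[CH:1][CH2:3][C@H:6](C=O)[CH2:2]1`

The two reactions drawn here belong to one class: read from left to right, each is a Diels-Alder reaction.

Same in both: the dienophile is acrolein, with the formyl group on C6 and a methylene end at C2. The diene is a four-carbon chain running C8, C4, C1, C3, with double bonds between C8 and C4 and between C1 and C3, and C3 is its methylene end. Two bonds form, C3-C6 and C8-C2, in the same step for both members. C4-C8, C3-C1 and C6-C2 each drop to a single bond, and C1-C4 rises to a double bond. No single bond of either reactant breaks.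

The one change is the group on C8: the methoxy member carries a methoxy group there, the acetoxy member an acetoxy group. Each group is attached through its oxygen, straight to C8, so it stands on an atom that forms one of the two new bonds. Beyond that oxygen, the drawing shows no bond changing in either group.

Each product is a cyclohexene, a ring of six carbons with its double bond at C1-C4. C8 keeps the methoxy or acetoxy group, C6 keeps the formyl group, and the methylene C2 lies between them. C8 and C6 are both drawn as defined stereocentres.

The zero of both barriers is the separated molecules; gaps of 1.0 kcal/mol or less are left uncalled; the numbers compared are electronic energies in the gas phase; the geometries come from B3LYP-D3(BJ)/def2-SVP for both levels.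

For the methoxy member the barrier at B3LYP-D3(BJ)/def2-SVP is 12.4 kcal/mol, for the acetoxy member it is 11.2 kcal/mol; the acetoxy member's is the lower by 1.2 kcal/mol.

At ωB97M-V/def2-TZVP, the methoxy member has a barrier of 19.0 kcal/mol and the acetoxy member one of 18.1 kcal/mol; with 0.9 kcal/mol between the two, the barriers are too close to call.

Between B3LYP-D3(BJ)/def2-SVP and ωB97M-V/def2-TZVP the two barriers move by +6.6 kcal/mol (the methoxy member) and +6.9 kcal/mol (the acetoxy member); with its sign, as the acetoxy member's barrier less the methoxy member's, the gap reads -1.2 kcal/mol and then -0.9 kcal/mol: a move of 0.3 kcal/mol.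

Taking the counted pairs of the class together, 3,504 pairs of 3,747 reactions, a barrier's move has a median size of 6.8 kcal/mol, a gap's move one of 0.4 kcal/mol, and eight of ten gaps move by no more than 0.8 kcal/mol; among the 2,050 pairs with a called gap at B3LYP-D3(BJ)/def2-SVP the order is the same at ωB97M-V/def2-TZVP for 1,708, the other way round for 3 and too close to call for 339; the count takes in this pair too.

With a further pair of the class in view, the gap at ωB97M-V/def2-TZVP is estimated as the gap at B3LYP-D3(BJ)/def2-SVP, plus or minus 0.8 kcal/mol in eight cases of ten; a barrier by itself moves by 6.8 kcal/mol in the median, at least twice as far as a gap (0.4 kcal/mol); none of these numbers says how accurate either level is.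

The gap of this pair moves by 0.3 kcal/mol, which lies within the 0.8 kcal/mol that covers eight cases of ten; the pair's order, called at B3LYP-D3(BJ)/def2-SVP, comes too close to call at ωB97M-V/def2-TZVP.

How often such an estimate holds was counted on some computed cases of the class; for further cases it may hold less often.

The members are compared by their exo transition states, and the endo ones are left out.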